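`C[CH3:5].C[C@H:1]1N[C@@H](N)C[O:9]1`

The ring of four reacting atoms at the transition state, made up of C1, C5, H5 and O9, belongs to this reaction: `C[CH3:5].C[C@H:1]1N[C@@H](N)C[O:9]1>>C[CH2:5][CH:1](C)NC(N)C[OH:9]`. The steps classed with this one are steps that start from two molecules, taken from a public data set and computed anew; they share one pattern of bonds with it: a carbon-carbon bond forms, a hydrogen-oxygen bond forms, a carbon-hydrogen bond breaks and a carbon-oxygen bond breaks. The class takes in which changing bonds share an atom and leaves out all else in a structure; in size the members go up to 10 non-hydrogen atoms.

One partner is ethane, `C[CH3:5]`, and the labelled carbon C5 holds a methyl group and three hydrogens, H5 among them. The other partner, `C[C@H:1]1N[C@@H](N)C[O:9]1`, is a saturated five-membered ring built from C1, a ring nitrogen, a ring carbon bearing an amino group, a methylene carbon and O9. C1 stands between O9 and the ring nitrogen, and it also bears a methyl group and one hydrogen. O9 has two carbon neighbours, C1 and the methylene carbon. The ring nitrogen carries one hydrogen. Both C1 and the ring carbon with the amino group are drawn as stereocentres.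

Four bonds change in the same step. On the ethane side, C5-H5 breaks, and O9-H5 forms. On the ring side, C1-O9 breaks, and C1-C5 forms between the two partners. The product, `C[CH2:5][CH:1](C)NC(N)C[OH:9]`, is an open chain with a new hydroxyl group at O9. C1 now bears an ethyl group, whose methylene carbon is C5, next to its methyl group, its hydrogen and the nitrogen.

The two barriers are taken from the separated molecules; one level serves throughout, B3LYP-D3(BJ)/def2-SVP, for geometries and harmonic frequencies too; free energies are for ideal gases at 1 atm each, 298.15 K; in this class two molecules meet at the saddle point. A free energy of activation holds more than the electronic barrier: the changes in zero-point energy and thermal enthalpy, and the entropy change times minus the temperature. In free energy the barrier of this step reads 68.5 kcal/mol, in electronic energy 61.1 kcal/mol: they differ by the correction, +7.4 kcal/mol. The entropy term alone comes to +10.8 kcal/mol: at the saddle point two molecules move as one unit, and free motion has turned into vibration. 71 of this class's steps give a median correction of +8.2 kcal/mol; their middle four fifths span +6.4 kcal/mol to +9.4 kcal/mol; the step told here lies inside that range. A margin of 1.8 kcal/mol around the electronic barrier plus 8.2 kcal/mol took in at least four in five of these steps: keep it for a further step. This step's own sum, 69.3 kcal/mol, misses the computed 68.5 kcal/mol by 0.8 kcal/mol: inside the margin. B3LYP-D3(BJ)/def2-SVP puts this step's electronic barrier too low: on the same geometries ωB97M-V/def2-TZVP gives 69.5 kcal/mol.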